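Let us begin with what you can read off the drawing, before any calculation enters. You are looking at `C1CC1[C:6]#[N+:7][O-:9].C[C:2]#[C:4]Br>>C[c:2]1[c:6](C2CC2)[n:7][o:9][c:4]1Br`. Take the left-hand molecule. C6 carries a cyclopropyl group, and it is joined to N7, which is joined in turn to O9. N7 bears a positive formal charge and O9 a negative one. Now take the right-hand molecule. C2 and C4 are the two carbons of its triple bond: C2 carries a methyl group and C4 carries a bromine atom. As drawn, from left to right, this step is a 1,3-dipolar cycloaddition of a nitrile oxide to an alkyne.

Now read the labels across the arrow. C6 ends up bonded to C2 and O9 ends up bonded to C4, so two bonds form, C6-C2 and O9-C4. Walk round the product and you meet C2, C6, N7, O9 and C4, and then C2 again. The product is a five-membered ring. Each group you noted stays on its atom: the cyclopropyl group on C6, the methyl group on C2, the bromine atom on C4. Two matters stay open for you to follow along the path: the height of the climb and the place of the transition state.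

A word on conventions now. The level is B3LYP-D3(BJ)/def2-SVP in the gas phase, the energies are given in electronic energy and a barrier is counted from the complex of the two partners, unless something else is named. By bond order is meant the Wiberg bond order in the IAO basis.

Put your eye on C6-C2 and O9-C4. The point at 2% of the stretch of the path in which the bonds change has an electronic energy at B3LYP-D3(BJ)/def2-SVP in the gas phase of 16.4 kcal/mol above the complex of the two partners, with 2.55 Å for C6-C2 (bond order 0.07), 2.54 Å for O9-C4 (0.06).

Keep going to the top of the climb. How high is it? The calculation finds a barrier of 20.7 kcal/mol above the complex of the two partners, in electronic energy at B3LYP-D3(BJ)/def2-SVP in the gas phase. Right beside it stands a barrier of 22.6 kcal/mol above the complex of the two partners, in electronic energy at ωB97M-V/def2-TZVP//B3LYP-D3(BJ)/def2-SVP in the gas phase.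

Where does the transition state lie? 23% of the stretch of the path in which the bonds change lies before the transition state. The two forming bonds have made 18% of their change in bond order at the transition state, on average: by that measure (under 40% early, over 60% late) it is early; where it lies on the way, in per cent of the stretch, is another measure. Along the path the bonds change in one stage.

Go on over the top, then look again at C6-C2 and O9-C4. The point at 50% of the stretch of the path in which the bonds change has an electronic energy at B3LYP-D3(BJ)/def2-SVP in the gas phase of 8.4 kcal/mol above the complex of the two partners, with 1.94 Å for C6-C2 (bond order 0.64), 2.07 Å for O9-C4 (0.48). From the point at 50% of that stretch the energy has 83.1 kcal/mol yet to fall to the minimum at the product end of the path. For the whole step you get a reaction energy of -74.7 kcal/mol between the minima at the two ends of the path, in electronic energy at B3LYP-D3(BJ)/def2-SVP in the gas phase.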